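`C[C:4]1=[N:2][CH:8](O)[NH:3]1`

Four atoms carry all the change in this step: N2, C4, N3 and C8. In the starting material `C[C:4]1=[N:2][CH:8](O)[NH:3]1` they make up a four-membered ring, with a methyl group on C4, a hydroxyl group and a hydrogen on C8, and a hydrogen on N3. In the product `[H]/[N:3]=[C:4](C)/[N:2]=[CH:8]/O` the ring is gone and the same atoms lie along an open chain.

Reading the two drawings side by side, C8-N3 breaks. C8-N2 rises to a double bond. C4-N2 drops to a single bond. N3-C4 rises to a double bond. No atom moves to a new neighbour; one ring bond opens and the double bond of the ring gives way to two in the chain. At the saddle point the reacting atoms still form a ring of four atoms.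

The saddle point and the minima on both sides of it were optimised at B3LYP-D3(BJ)/def2-SVP in the gas phase, and every other level named below is a single point on those geometries. What does it cost to open this ring? How far does that cost depend on the level that is asked? What does the dispersion term contribute?

A word on conventions before any energy: energies are given in electronic energy at B3LYP-D3(BJ)/def2-SVP in the gas phase, unless something else is named, and a barrier is counted from the minimum at the reactant end of the path.

The dispersion term comes up as the opening question, and at B3LYP-D3(BJ)/def2-SVP, in electronic energy, the D3(BJ) dispersion term moves the barrier, counted from the minimum at the reactant end of the path, by 0.0 kcal/mol, which counts as about the same.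

Next comes the change of level, where going from B3LYP-D3(BJ)/def2-SVP to ωB97M-V/def2-TZVP//B3LYP-D3(BJ)/def2-SVP, in electronic energy in the gas phase, raises the barrier, counted from the minimum at the reactant end of the path, by 2.4 kcal/mol.

Now the heights themselves, in the same order of levels. For this ring opening, on the geometries optimised at B3LYP-D3(BJ)/def2-SVP, the saddle point's and those of the minima on both sides, the barrier in electronic energy above the minimum at the reactant end of the path in the gas phase comes to 11.0 kcal/mol at B3LYP-D3(BJ)/def2-SVP, 11.0 kcal/mol at B3LYP/def2-SVP and 13.3 kcal/mol at ωB97M-V/def2-TZVP.

That leaves the energy between the ring and the open chain. Here the calculation finds a -20.2 kcal/mol reaction energy in electronic energy between the minima at the two ends of the path at B3LYP-D3(BJ)/def2-SVP in the gas phase.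

Beside it the step has a -19.9 kcal/mol reaction energy in electronic energy between the minima at the two ends of the path at B3LYP/def2-SVP//B3LYP-D3(BJ)/def2-SVP in the gas phase.

The remaining single point yields a -16.3 kcal/mol reaction energy in electronic energy between the minima at the two ends of the path at ωB97M-V/def2-TZVP//B3LYP-D3(BJ)/def2-SVP in the gas phase.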